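What can be read off the structures before any energy is known? The amino member starts from `C/[CH:1]=[C:3](/N)[C:8](=[O:7])[O:6]N` and the hydrogen member from `C/[CH:1]=[C:3](/N)[C:8](=[O:7])[OH:6]`. In both, O6 is bonded to the carbonyl carbon C8, C8 is bonded to C3, and C3 carries an amino group and is doubly bonded to C1, which carries a methyl group. The one group that varies sits on O6 itself, the atom that takes part in both bond events. C8-O6 breaks and C1-O6 forms, and the product is a ketene, `C[CH:1]([O:6]N)[C:3](N)=[C:8]=[O:7]` or `C[C@H:1]([OH:6])[C:3](N)=[C:8]=[O:7]`. At the transition state C1, C3, C8 and O6 form a ring of four atoms, with O7 outside it.

What would a reader without numbers say? The forecaster reasoned that the hydroxyl oxygen donates its lone pair into the carbonyl group and so should be reluctant to leave C8. It reasoned that a nitrogen on O6 would weaken that donation and should make the oxygen leave the acyl carbon more willingly. The forecaster thought that the neighbouring nitrogen lone pair would leave O6 at least as willing to attack C1. With both effects pointing one way, it expected the amino member to have the lower barrier, by a clear margin.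

An energy is needed now, and its convention comes with it: the level is ωB97M-V/def2-TZVP//B3LYP-D3(BJ)/def2-SVP in the gas phase and the energies are given in electronic energy, unless something else is named; a barrier is counted from the minimum at the reactant end of the path. On the order of the two barriers, the blind forecast that the amino member would have the lower barrier holds: the barrier in electronic energy above the minimum at the reactant end of the path at ωB97M-V/def2-TZVP//B3LYP-D3(BJ)/def2-SVP in the gas phase for the amino member, 62.5 kcal/mol, is lower than that for the hydrogen member, 70.8 kcal/mol. How wide is the gap? In the calculation, the barrier in electronic energy above the minimum at the reactant end of the path at ωB97M-V/def2-TZVP//B3LYP-D3(BJ)/def2-SVP in the gas phase of the amino member lies 8.3 kcal/mol below that of the hydrogen member. The blind forecast of 3.0 kcal/mol for the gap by which the amino member would lie below the other, both barriers taken in electronic energy above the minimum at the reactant end of the path at ωB97M-V/def2-TZVP//B3LYP-D3(BJ)/def2-SVP in the gas phase, came out 5.3 kcal/mol too small.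

What has to be known about the saddle points themselves? A word on definitions: the charges are IAO charges and the bond orders are of Wiberg's kind, in the IAO basis, at B3LYP-D3(BJ)/def2-SVP. As for position along the path, the transition state is central in both members. For the two bonds to O6 and the carbons they touch, the two members are about the same in the share of its change in bond order that C1-O6 has made, the share of its change in bond order that C8-O6 has made, the charge on C1 and the charge on C8, all at the transition state. What of O6, the atom that bears the varied group? There the optimised structures differ: the charge on O6 at the transition state of the hydrogen member, -0.47 e, is more negative than that at the transition state of the amino member, -0.25 e. Where does each step end? At the product side, the reaction energy in electronic energy between the minima at the two ends of the path at ωB97M-V/def2-TZVP//B3LYP-D3(BJ)/def2-SVP in the gas phase for the hydrogen member, 31.8 kcal/mol, is higher than that for the amino member, 29.7 kcal/mol. Does the geometry's own level tell of two separate barriers as well? The amino member has a 61.6 kcal/mol barrier in electronic energy above the minimum at the reactant end of the path at B3LYP-D3(BJ)/def2-SVP in the gas phase for the amino member. The hydrogen member has a 71.5 kcal/mol barrier in electronic energy above the minimum at the reactant end of the path at B3LYP-D3(BJ)/def2-SVP in the gas phase for the hydrogen member.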